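What changes in this four-membered ring when it opens, and how high is the barrier to that change?

Start with the groups in the drawing: in `CC(C)[C@@H:7]1[C:3](=O)[CH:1]=[C:5]1Cl>>CC(C)/[CH:7]=[C:5](\Cl)[CH:1]=[C:3]=O`, an isopropyl group sits on C7 and a chlorine sits on C5. The step drawn here, read from left to right, is an electrocyclic ring opening of a cyclobutenone to a vinylketene.

The reactant has a four-membered carbon ring, and going round it you meet C7, C3, C1 and C5. C7 is a stereocentre that carries one hydrogen alongside the isopropyl group. C3 is the ketone carbon, doubly bonded to its oxygen and joined in the ring to C7 and C1. C1 carries one hydrogen and shares the ring's carbon-carbon double bond with C5. C5 has no hydrogen: it bears the chlorine, and its remaining ring bond runs to C7. The two substituted ring carbons are therefore neighbours, and the ketone carbon stands next to the isopropyl-bearing carbon.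

Four bonds change in the step. C3-C7 breaks, and this is the one bond lost, which leaves an open chain. C3-C1 rises to a double bond. C5-C7 rises to a double bond. C1-C5 drops to a single bond. In the product, C3 bears two double bonds, one to its oxygen and one to C1, and that is the ketene unit. C7 now bears the isopropyl group, one hydrogen and the new double bond, and it is no longer a stereocentre. The isopropyl group and the chlorine are drawn on the same side of that double bond.

Barriers from the minimum at the reactant end of the path, in electronic energy, in the gas phase, on geometries optimised at B3LYP-D3(BJ)/def2-SVP. The barrier of this step: 23.3 kcal/mol at B3LYP-D3(BJ)/def2-SVP; 26.4 kcal/mol at ωB97M-V/def2-TZVP; the move, +3.1 kcal/mol. For that change the class's median is +4.1 kcal/mol over 91 steps computed alike; eight of ten lie between +2.9 kcal/mol and +5.2 kcal/mol; this step lies inside that span. What to allow for on a next step of this class computed alike: 1.2 kcal/mol around the barrier at B3LYP-D3(BJ)/def2-SVP with the class's median added, as in eight of ten or more of these steps. For this step too the sum came within the allowance: 27.4 kcal/mol, 1.0 kcal/mol from its barrier at ωB97M-V/def2-TZVP.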